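`c1c(ccc(C)c1)-c1c(ncc(C(=O)[NH:5][C@H:3]2[C@@H:2]([CH2:4]O)[CH2:8][CH2:6][CH2:1][CH2:7]2)n1)-c1ccc(cc1)C`

We start with the rings: a central pyrazine ring carries two para-methylphenyl rings on neighbouring carbons, each joined by a single bond, and on a further carbon an amide whose nitrogen N5 joins a cyclohexane ring at C3. The next ring carbon, C2, bears the hydroxymethyl group whose carbon is C4.

`c1c(ccc(C)c1)-c1c(ncc(C(=O)[NH:5][C@H:3]2[C@@H:2]([CH2:4]O)[CH2:8][CH2:6][CH2:1][CH2:7]2)n1)-c1ccc(cc1)C`

The origin of energies and coordinates is a neural network potential named OrbMol v2. On the board we mark the ring C3-C7-C1-C6-C8-C2 as the moving part. What happens here is a cyclohexane ring moving out of its chair. The chair is the one in which N5 on C3 is axial and C4 on C2 is equatorial. The path starts from this chair, which need not be the lower one.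

The forecaster read the ring as a cis pair of neighbouring substituents on an otherwise plain carbocycle, and took the ordinary climb from chair to twist-boat through a half-chair-like saddle as the baseline. N5 sat axial at the start, carrying a modest penalty from its two syn-axial hydrogens, and the forecaster judged that leaving the chair relieved this and trimmed both barrier and end energy a little. The equatorial hydroxymethyl C4 cost little at the start and could settle into a pseudo-equatorial or isoclinal site in the twist form. Against this the forecaster set the gas-phase hydrogen bond between the hydroxyl and the amide on N5, held in the start by the cis gauche relationship and then stretched or bent at some cost as the C3-C2 torsion flattened through the saddle. In the twist-boat the torsion could recover and the side chains could reorganise, leaving only a small net loss. The diaryl heterocycle sat far away as a spectator, with the amide plane intact. Overall the forecaster placed the barrier near the parent value and the end slightly below the parent's twist-boat.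

Now we turn to the calculation. The two minima are a chair and a twist-boat. In the chair the ring's puckering amplitude is 0.57 Å, at the transition state 0.57 Å, in the twist-boat 0.75 Å. The measure is gas-phase electronic energy, from the first minimum. We read a 10.3 kcal/mol barrier off the path. A single starting conformer stands behind the barrier. The guess of 10.3 kcal/mol for the barrier met the computed value. The step ends 7.4 kcal/mol above its start. The guess of 5.0 kcal/mol for end minus start came out 2.4 kcal/mol too low. The twist-boat faces a return barrier of 2.9 kcal/mol. The potential was trained to match ωB97M-V/def2-TZVPD. We add one final note to the board. This is the first leg of a ring inversion; the way on to the other chair was not computed.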